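`FC(F)[CH2:7][OH:9].C/[N:1]=[CH:4]/C1OCCO1`

How high is the barrier when this alcohol passes two hydrogens to an imine, and what else shifts when the group on C4 is exchanged?

Let us begin with the drawing, taking the 1,3-dioxolan-2-yl member as our example: `FC(F)[CH2:7][OH:9].C/[N:1]=[CH:4]/C1OCCO1>>FC(F)[CH:7]=[O:9].C[NH:1][CH2:4]C1OCCO1`. The alcohol `[OH:9][CH2:7]C(F)F` is the same in all four members. Its carbon C7 carries H7, a second hydrogen and the difluoromethyl group, and its oxygen O9 carries H9. On the imine, N1 bears a methyl group, while C4 bears one hydrogen and the group that varies. Now look at what has to change. H7-C4 forms and H9-N1 forms, while H7-C7 and O9-H9 break. C7-O9 rises to a double bond and C4-N1 drops to a single bond. The products in this member are the aldehyde `O=CC(F)F` and the amine `CNCC1OCCO1`.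

Everything that differs sits directly on the imine carbon. In the 1,3-dioxolan-2-yl member, that carbon is bonded to a saturated carbon that bears two oxygens. Those oxygens belong to a five-membered ring. The other three imines form a group of their own, each with a six-membered aromatic ring on the imine carbon. In the 3-pyridyl member, `C/N=C/c1cccnc1`, a ring nitrogen stands meta to the point of attachment. In the 3-chlorophenyl member, `C/N=C/c1cccc(Cl)c1`, a chlorine takes a meta position. In the 3-cyanophenyl member, `C/N=C/c1cccc(C#N)c1`, a cyano group does.

What might one forecast from these drawings alone? The forecaster reasoned that the imine would set the order, since the alcohol never changes. The forecaster argued that an electron-poor imine carbon should accept the hydride more readily. The forecaster reasoned that a conjugated ring would stabilise the flat imine and that the aryl members would pay for losing part of that conjugation. The 1,3-dioxolan-2-yl member should then have the lowest barrier, with an inductively withdrawing group and no conjugation to give up. Among the aryl imines, the withdrawing strength of the meta group should decide. The cyano group was expected to withdraw most, the pyridine nitrogen slightly less and chlorine least. The forecaster expected that the barrier would rise from the 3-cyanophenyl member through the 3-pyridyl member to the 3-chlorophenyl member.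

Now to the numbers. For all that comes next, unless something else is named, barriers are counted from the separated molecules and given in electronic energy, in the gas phase, at ωB97M-V/def2-TZVP//B3LYP-D3(BJ)/def2-SVP.

The blind forecast that the barriers would rise in the order the 1,3-dioxolan-2-yl member, the 3-cyanophenyl member, the 3-pyridyl member and the 3-chlorophenyl member holds as far as the calculation tells them apart: in rising order of the barrier in electronic energy above the separated molecules at ωB97M-V/def2-TZVP//B3LYP-D3(BJ)/def2-SVP in the gas phase: the 1,3-dioxolan-2-yl member, 28.1 kcal/mol; the 3-chlorophenyl member, 29.8 kcal/mol, and the 3-pyridyl member, 30.1 kcal/mol, and the 3-cyanophenyl member, 30.4 kcal/mol, about the same. The series spans a range of 2.3 kcal/mol between the lowest and the highest value of the barrier in electronic energy above the separated molecules at ωB97M-V/def2-TZVP//B3LYP-D3(BJ)/def2-SVP in the gas phase in the series.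

What else changes from member to member? Take the energy of the whole step. In rising order of the reaction energy in electronic energy between the separate, relaxed molecules of the two sides at ωB97M-V/def2-TZVP//B3LYP-D3(BJ)/def2-SVP in the gas phase: the 1,3-dioxolan-2-yl member, 1.1 kcal/mol; the 3-cyanophenyl member, 5.8 kcal/mol, and the 3-chlorophenyl member, 6.1 kcal/mol, and the 3-pyridyl member, 6.6 kcal/mol, about the same.

Next come the bonds at the saddle point. Here, bond orders are Wiberg bond orders in the IAO basis, at B3LYP-D3(BJ)/def2-SVP. The transition state is central in all four members. In rising order of the mean share of their change in bond order that the forming and breaking bonds have made at the transition state: the 1,3-dioxolan-2-yl member, 51%; the 3-chlorophenyl member, 59%, and the 3-cyanophenyl member, 59%, and the 3-pyridyl member, 60%, about the same.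

Let us follow H9 on its way from O9 to N1, one bond at a time. In rising order of the share of its change in bond order that O9-H9 has made at the transition state: the 1,3-dioxolan-2-yl member, 67%; the 3-chlorophenyl member, 80%, and the 3-cyanophenyl member, 80%, and the 3-pyridyl member, 81%, about the same. In rising order of the share of its change in bond order that H9-N1 has made at the transition state: the 1,3-dioxolan-2-yl member, 65%; the 3-chlorophenyl member, 78%, and the 3-cyanophenyl member, 78%, and the 3-pyridyl member, 79%, about the same. The distance across the breaking bond can be set beside those shares. In rising order of the length of O9-H9 at the transition state: the 1,3-dioxolan-2-yl member, 1.40 Å; the 3-cyanophenyl member, 1.58 Å, and the 3-chlorophenyl member, 1.59 Å, and the 3-pyridyl member, 1.60 Å, about the same.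

And the other hydrogen, H7? For the 1,3-dioxolan-2-yl member, H7-C4 has made 34% of its change in bond order at the transition state of the 1,3-dioxolan-2-yl member, and H7-C7 has made 36% of its change in bond order. Turning to the 3-pyridyl member, H7-C4 has made 37% of its change in bond order at the transition state of the 3-pyridyl member, and H7-C7 has made 41% of its change in bond order.

How evenly do the bonds change within one member? The calculation assigns a synchronicity of 0.80 at the transition state of the 1,3-dioxolan-2-yl member and a synchronicity of 0.77 at the transition state of the 3-pyridyl member. The two remaining members have a synchronicity of 0.78 at the transition state of the 3-chlorophenyl member and a synchronicity of 0.77 at the transition state of the 3-cyanophenyl member. Back in the 1,3-dioxolan-2-yl member, O9-H9 and H9-N1 are about equally far along at the transition state of the 1,3-dioxolan-2-yl member, and H7-C7 and H7-C4 are about equally far along at the transition state of the 1,3-dioxolan-2-yl member. Comparing the two forming bonds there, H9-N1 is further along than H7-C4 at the transition state of the 1,3-dioxolan-2-yl member.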